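`C[c:7]1o[c:5](C)[cH:3][cH:1]1.C[C:9](C1CC1)=[S:2]>>C[C@:7]12O[C@:5](C)([CH:3]=[CH:1]1)[S:2][C@@:9]2(C)C1CC1`

`C[c:7]1o[c:5](C)[cH:3][cH:1]1.COC[C:9](C)=[S:2]>>COC[C@@:9]1(C)[C@@:7]2(C)O[C@:5](C)([CH:3]=[CH:1]2)[S:2]1`

Each of the two reactions drawn here, read from left to right, is a hetero-Diels-Alder reaction of a diene with a thiocarbonyl compound.

The single change between the two structures lies in the thiocarbonyl partner: the cyclopropyl member carries a cyclopropyl group on C9, and the methoxymethyl member carries a methoxymethyl group on that atom. The cyclopropyl group is attached through a ring carbon, the methoxymethyl group through its methylene carbon. C9 is itself one of the atoms that gain a bond in the reaction. In both partners C9 also bears a methyl group and is doubly bonded to the sulfur atom S2. The diene is the same in both members: a furan ring with a methyl group on C7 and on C5, the two carbons bonded to the ring oxygen, and with double bonds C7-C1 and C3-C5. In each reaction two new bonds form, C7-C9 and C5-S2, and no bond breaks. C9-S2 drops to a single bond, C7-C1 and C3-C5 each drop to a single bond, and C1-C3 rises to a double bond. Each product is bicyclic: C7, C1, C3, C5, S2 and C9 make up a six-membered ring, and the ring oxygen, still bonded to C7 and C5, bridges it.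

For either member a barrier is the height above the separated molecules; the numbers compared are barriers at B3LYP-D3(BJ)/def2-SVP in the gas phase; no lower barrier is named where the two lie within 1.0 kcal/mol; no structure is optimised anew for the other kind of energy: geometries and harmonic frequencies are those of B3LYP-D3(BJ)/def2-SVP; a zero-point-corrected energy holds the electronic energy and the zero-point energy of the harmonic vibrations. The cyclopropyl member comes to a barrier of 10.7 kcal/mol in electronic energy, the methoxymethyl member to one of 7.6 kcal/mol; the gap is 3.1 kcal/mol, and the lower barrier is the methoxymethyl member's. In the zero-point-corrected energy the calculation gives 12.0 kcal/mol for the cyclopropyl member and 9.1 kcal/mol for the methoxymethyl member, a gap of 2.9 kcal/mol with the methoxymethyl member as the lower. Between electronic energy and the zero-point-corrected energy the two barriers move by +1.3 kcal/mol (the cyclopropyl member) and +1.5 kcal/mol (the methoxymethyl member): the gap (the methoxymethyl member's barrier less the cyclopropyl member's) goes from -3.1 kcal/mol to -2.9 kcal/mol and so moves by 0.2 kcal/mol. For the 80 pairs counted in this class, which 107 reactions make up, a barrier's move has a median size of 1.3 kcal/mol, a gap's move one of 0.1 kcal/mol, and eight of ten gaps move by no more than 0.3 kcal/mol; 57 of the pairs have a gap that is called in electronic energy: in the zero-point-corrected energy the order is kept in 57 of these, turned round in none and too close to call in none; this pair is one of those counted. Where a further pair of the class comes in, what the gap is in electronic energy serves as the estimate in the zero-point-corrected energy, and eight of ten stay within 0.3 kcal/mol of that; a single barrier is another matter: its median move, 1.3 kcal/mol, is at least twice the gap's, 0.1 kcal/mol; what is counted is what the change of the kind of energy does to a pair's gap, not the error of the harmonic treatment. This pair's gap moves by 0.2 kcal/mol, within the allowance of 0.3 kcal/mol; the methoxymethyl member has the lower barrier in electronic energy and in the zero-point-corrected energy alike: the order holds.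

How often such an estimate holds was counted on some computed cases of the class; for further cases it may hold less often.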